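`FC(F)[C@@:9]12O[C@@H:5]([CH:7]=[CH:8]1)[C:2](C(F)(F)F)=[C:4]2C(F)(F)F>>FC(F)[c:9]1o[cH:5][c:2](C(F)(F)F)[c:4]1C(F)(F)F.[CH:8]#[CH:7]`

`Fc1cc(F)cc([C@:9]23O[C@H:5]([CH:7]=[CH:8]2)[C:2](C(F)(F)F)=[C:4]3C(F)(F)F)c1>>Fc1cc(F)cc(-[c:9]2o[cH:5][c:2](C(F)(F)F)[c:4]2C(F)(F)F)c1.[CH:8]#[CH:7]`

As drawn, from left to right, either reaction is a retro-Diels-Alder loss of an alkyne from a 7-oxanorbornadiene to a furan.

Both reactions share one skeleton, so I'm noting it once. The core is a six-membered carbon ring spanned by a single oxygen bridge. C9 and C5 are the bridgehead carbons, each bonded to that oxygen. Two two-carbon arms link them. In one arm, C8 is bonded to C9, C7 is bonded to C5, and C7 and C8 share a double bond, with one hydrogen on each. In the other arm, C4 is bonded to C9, C2 is bonded to C5, and C4 and C2 share a double bond, with a trifluoromethyl group on each. C5 carries a hydrogen.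

Two bonds break in each reaction: C9-C8 and C5-C7. No bond forms between atoms that start out unbonded. C9-C4 and C2-C5 gain double-bond character, C4-C2 drops to a single bond, and C7-C8 rises to a triple bond.

The one change is the group on C9: the difluoromethyl member has a difluoromethyl group there, and the 3,5-difluorophenyl member has a 3,5-difluorophenyl ring. Either way, the varied group sits directly on a reacting atom, the one that loses its bond to C8.

Each member gives ethyne, made of C7 and C8, plus a furan whose ring holds the oxygen, C9, C4, C2 and C5. The furan keeps the varied group on C9 and the trifluoromethyl groups on C4 and C2.

Both kinds of energy rest on the geometries computed at B3LYP-D3(BJ)/def2-SVP, and the harmonic frequencies are computed there too; either member's barrier starts from the reactant at its lowest located minimum; two barriers that lie 1.0 kcal/mol or less apart count as too close to call; the numbers compared are barriers at B3LYP-D3(BJ)/def2-SVP in the gas phase; a free energy here means 298.15 K and an ideal gas at 1 atm for every molecule.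

In electronic energy, the difluoromethyl member has a barrier of 37.0 kcal/mol and the 3,5-difluorophenyl member one of 34.2 kcal/mol; the 3,5-difluorophenyl member's is the lower by 2.8 kcal/mol.

In free energy the barrier is 33.4 kcal/mol for the difluoromethyl member and 31.5 kcal/mol for the 3,5-difluorophenyl member; between the two lies a gap of 1.9 kcal/mol, the 3,5-difluorophenyl member being the lower.

Going from electronic energy to free energy, the barrier of the difluoromethyl member moves by -3.6 kcal/mol, that of the 3,5-difluorophenyl member by -2.7 kcal/mol; with its sign, as the 3,5-difluorophenyl member's barrier less the difluoromethyl member's, the gap reads -2.8 kcal/mol and then -1.9 kcal/mol: a move of 0.9 kcal/mol.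

Among 202 counted pairs that 157 reactions of the class form, a single barrier moves by a median of 3.7 kcal/mol, the gap of a pair by a median of 0.2 kcal/mol, signs left aside; eight of ten gaps stay within 0.5 kcal/mol; counted over the 95 pairs whose gap is called in electronic energy: the same order in free energy in 82, the other order in none, too close to call in 13; this pair is one of those counted.

If a further pair of this class is in question, what the gap is in electronic energy serves as the estimate in free energy, and eight of ten stay within 0.5 kcal/mol of that; the barriers themselves move at least twice as far: 3.7 kcal/mol in the median against 0.2 kcal/mol; these numbers are on the change of the kind of energy alone, not on how true the harmonic treatment is.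

This pair's gap moves by 0.9 kcal/mol, beyond the allowance of 0.5 kcal/mol; and the order stands: the lower barrier is the 3,5-difluorophenyl member's in electronic energy and in free energy.

How often such an estimate holds was counted on some computed cases of the class; for further cases it may hold less often.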